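Looking at `CC[C:4](=[O:8])/[CH:5]=[C:6](/C)[O:9][C:7](=O)c1ccc(Br)cc1>>CC/[C:4]([O:8][C:7](=O)c1ccc(Br)cc1)=[CH:5]/[C:6](C)=[O:9]`, which bonds have to be made and broken?

The bond to make is O8-C7, and the bond to break is O9-C7. As drawn, from left to right, this step is a 1,5-shift of an acyl group between the two oxygens of an enol ester of a 1,3-dicarbonyl compound.

Start with the reactant. C4 is a ketone carbon: it carries an ethyl group, a double bond to O8 and a single bond to C5. C5 carries one hydrogen and stands in a double bond to C6. C6 carries a methyl group and O9. O9 links this chain to the acyl group, which is built on C7. Besides O9, C7 carries a carbonyl oxygen of its own and a benzene ring with a bromine atom para to C7. O8 and O9 are the two oxygens between which the acyl group has to shift, and C4, C5 and C6 are the three carbons that link them. The carbonyl oxygen on C7, the benzene ring, the ethyl group, the methyl group and the hydrogen on C5 all stay where they are.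

Four further bonds change order in the same step. C4-C5 rises to a double bond, and C6-O9 rises to a double bond. O8-C4 drops to a single bond, and C5-C6 drops to a single bond.

The product has its enol ester at the ethyl end and its ketone at the methyl end: C4 now bears the ethyl group, O8 with the acyl group on it, and a double bond to C5, while C6 bears the methyl group and a double bond to O9.

Counted from the reactant at its lowest located minimum: electronic energies, gas phase, geometries from B3LYP-D3(BJ)/def2-SVP throughout. The barrier of this step: 15.3 kcal/mol at B3LYP-D3(BJ)/def2-SVP; 15.0 kcal/mol at B3LYP-D3(BJ)/def2-TZVP; the move, -0.3 kcal/mol. Eight of ten of the 160 steps of its class computed alike show a move between -0.5 kcal/mol and +0.7 kcal/mol, with a median of -0.1 kcal/mol: this step lies inside that span. Between B3LYP-D3(BJ)/def2-SVP and B3LYP-D3(BJ)/def2-TZVP the class's median move is small, -0.1 kcal/mol: on a next step of this class computed alike it is the allowance that counts: 0.8 kcal/mol around the barrier at B3LYP-D3(BJ)/def2-SVP with the median added, as in eight of ten or more of these steps. On this step itself 15.3 kcal/mol with the median added gives 15.2 kcal/mol, 0.2 kcal/mol from the 15.0 kcal/mol at B3LYP-D3(BJ)/def2-TZVP: within that allowance.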